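Problem. Take the rearrangement `CC(C)=[CH:9][CH2:6][C:3](N)=[O:2]>>CC(C)=[CH:9][O:2][C:3](N)=[CH2:6]`, in which one molecule gives one molecule. How high is the barrier, and what is the reaction energy? On the convention for the answer: the level is B3LYP-D3/TZVP in the gas phase and the energies are given in electronic energy, unless something else is named; a barrier is counted from the reactant as the data set optimised it on its own. The energies are the RGD1 data set's own, at B3LYP-D3/TZVP; the set assigned the saddle point to this reaction with a trained classifier and reports no path followed from it at a DFT level; bond orders and charges are ours, at B3LYP-D3(BJ)/def2-SVP on the data set's geometries.

Solution. Read the reactant as drawn. C9 is an alkene carbon that carries a methylene group, C6. C6 in turn is bonded to the amide carbon C3, and C3 holds a double bond to O2 and an amino group. In the product, C9 is bonded to O2, while C6 has become a terminal methylene carbon that is doubly bonded to C3. So the alkenyl group sits on carbon in the reactant and on oxygen in the product.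

That fixes the list of changes. C9-O2 forms. C9-C6 breaks. C3-C6 rises to a double bond, and C3-O2 drops to a single bond. The four atoms C9, C6, C3 and O2 are the only ones involved, so the reacting atoms close a ring of four atoms at the saddle point.

Three questions remain open. How do the new and the old bond at C9 stand at the saddle point? What has become of the carbon-carbon-oxygen unit that C9 spans? And what does a four-membered arrangement of this kind cost?

On the meaning of the numbers that come next: the bond orders are of Wiberg's kind, in the IAO basis and the charges are IAO charges, at B3LYP-D3(BJ)/def2-SVP on the data set's geometries. For the geometry around C9, the calculation gives C9-O2 at 1.77 Å and C9-C6 at 2.06 Å at the transition state. In bond orders it finds C9-O2 with a bond order of 0.52 and C9-C6 with a bond order of 0.49. On how the two compare: C9-O2 and C9-C6 are about equally far along at the transition state, and on average the two forming and breaking bonds stand at 52% of their change in bond order at the transition state. On where the saddle point lies between the two sides: the transition state is central.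

Now the three-atom unit. The calculation shows C3-C6 with a bond order of 1.21 at the transition state and C3-O2 with a bond order of 1.34. Where does the charge sit while C9 is held between carbon and oxygen? The calculation puts C9 with a charge of 0.04 e, C6 with a charge of -0.48 e and O2 with a charge of -0.41 e.

Last, the energies. For the climb the calculation gives a barrier of 87.7 kcal/mol in electronic energy at B3LYP-D3/TZVP in the gas phase (above the reactant as the data set optimised it on its own). How do the amide and the enol-ether-type product compare in energy? The calculation gives a reaction energy of 31.7 kcal/mol in electronic energy at B3LYP-D3/TZVP in the gas phase (between the molecules of the two sides, each as the data set optimised it on its own). For the way back it gives a reverse barrier of 56.0 kcal/mol in electronic energy at B3LYP-D3/TZVP in the gas phase (above the product as the data set optimised it on its own).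

In short: a barrier of 87.7 kcal/mol in electronic energy at B3LYP-D3/TZVP in the gas phase (above the reactant as the data set optimised it on its own); a reaction energy of 31.7 kcal/mol in electronic energy at B3LYP-D3/TZVP in the gas phase (between the molecules of the two sides, each as the data set optimised it on its own).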